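In `N/[C:3]([C:5](=[O:9])[NH2:1])=[CH:7]/O>>N[C:3](=[C:5]=[O:9])[C@@H:7](O)[NH2:1]`, N1-C7 forms and C5-N1 breaks. The steps classed with this one are steps that start from one molecule, taken from two public data sets and computed anew; they share one pattern of bonds with it: a carbon-nitrogen bond forms, a carbon-nitrogen bond breaks, a carbon-carbon single bond becomes a double bond and a carbon-carbon double bond becomes a single bond. Of a structure only the changing bonds, and which of them have an atom in common, decide on membership; 9 non-hydrogen atoms is the largest member's size. The reactant is a primary amide: its carbonyl carbon C5 carries O9 and the amide nitrogen N1, and it is joined to C3. C3 is an alkene carbon that bears a second amino group, an unlabelled one, and is double-bonded to C7. C7, the other alkene carbon, bears a hydroxyl group and one hydrogen. The double bond is therefore that of an enol at C7 and of an enamine at C3, with the amide group on the enamine carbon. C3 stands between C5 and C7, and N1 is bonded to C5 in the reactant and to C7 in the product. At the saddle point N1, C5, C3 and C7 form a ring of four atoms, and O9 lies outside it. C3-C7 drops to a single bond and C5-C3 rises to a double bond. The product is a ketene, with C5 doubly bonded to C3 and to O9. C7 is now a saturated stereocentre bearing hydrogen, the hydroxyl group, N1 and C3. In this class one molecule passes through the saddle point; level, geometries and harmonic frequencies: B3LYP-D3(BJ)/def2-SVP, gas phase; both barriers count from the minimum at the reactant end of the path. Zero-point energy is what a molecule's vibrations keep at absolute zero; a barrier takes in its change from starting point to saddle point. -0.9 kcal/mol: that is the correction of this step, whose barrier is 60.4 kcal/mol in electronic energy and 59.5 kcal/mol with zero-point energy. -1.8 kcal/mol is the median correction over 165 of the class's steps, and -2.9 kcal/mol to -1.1 kcal/mol holds four in five of them; the step told here lies over that range. On a further step of the class take 1.8 kcal/mol off the electronic barrier and keep a margin of 1.1 kcal/mol: that held in at least four of five counted steps. On this step the rule predicts 58.6 kcal/mol, the calculation finds 59.5 kcal/mol, 0.9 kcal/mol away, inside the margin; the margin is the greater distance from the median to an end of the range, so a step past the end nearer the median may still fall inside it.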